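Read the reactant as drawn: `[CH3:1][O:9][C:6](=O)[N:4]([CH3:3])N` is a methyl carbamate. The carbonyl carbon C6 carries the ester oxygen O9 on one side and the nitrogen N4 on the other. O9 bears a methyl group, whose carbon is C1. N4 bears a methyl group of its own, whose carbon is C3, and an amino group. Two methyl groups therefore sit on the two heteroatoms that flank C6, and each can be handed to the opposite heteroatom.

That gives a fork. In channel 2, written `C[O:9][C:6](=O)[N:4](N)[CH3:3]>>C[O:9][CH3:3].N[N:4]=[C:6]=O`, C3-O9 forms, C3-N4 breaks and C6-O9 breaks; the products are dimethyl ether and an isocyanate that keeps the amino group. In channel 1, written `C[N:4](N)[C:6](=O)[O:9][CH3:1]>>C[N:4](N)[CH3:1].O=[C:6]=[O:9]`, C1-N4 forms, C1-O9 breaks and N4-C6 breaks; the products are a hydrazine with two methyl groups on one nitrogen, and carbon dioxide. In each channel the reacting atoms form a ring of four atoms at the transition state.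

The forecaster reasoned that both barriers should be large, with a methyl group shared between two heteroatoms in a small ring. It reasoned that in channel 1 the methyl group would leave an oxygen able to take up the electron pair and go off as very stable carbon dioxide. The receiving nitrogen was thought to be the better nucleophile, and the forecaster argued that the neighbouring amino group would help it. For channel 2 the forecaster judged that nitrogen should be a poor leaving group and that the ester oxygen should be a poorer acceptor of the methyl group. The forecaster expected that channel 1 would have the lower barrier.

Now the two saddle points, taken as still pictures. The calculation gives, for the methyl group going from nitrogen to oxygen, lengths of 1.98 Å for C3-O9 and 2.30 Å for C3-N4 and 1.45 Å for C6-O9 at the transition state of channel 2. A word on the yardstick for how far a bond has changed: the bond orders are of Wiberg's kind, in the IAO basis, at B3LYP-D3(BJ)/def2-SVP on the data set's geometries. On the bond to the departing methyl group: C3-N4 has made 65% of its change in bond order at the transition state of channel 2, and at the transition state of channel 2, C3-O9 is less advanced than C3-N4. For the ester bond, C6-O9 has made 19% of its change in bond order at the transition state of channel 2, and C3-N4 is further along than C6-O9 at the transition state of channel 2.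

For the methyl group going from oxygen to nitrogen the calculation gives lengths of 2.15 Å for C1-N4 and 2.07 Å for C1-O9 and 1.51 Å for N4-C6 at the transition state of channel 1. Here C1-O9 has made 57% of its change in bond order, and at the transition state of channel 1, C1-N4 is less advanced than C1-O9. For the bond that releases carbon dioxide, N4-C6 has made 30% of its change in bond order at the transition state of channel 1. On where the saddle points stand between the two sides: the transition state is central in both channels.

Next the energies, with the convention stated once: the level is B3LYP-D3/TZVP in the gas phase and the energies are given in electronic energy, unless something else is named; a barrier is counted from the reactant as the data set optimised it on its own. The energies are the RGD1 data set's own, at B3LYP-D3/TZVP; the set assigned each saddle point to its reaction with a trained classifier and reports no path followed from any of them at a DFT level; bond orders and charges are ours, at B3LYP-D3(BJ)/def2-SVP on the data set's geometries. On the product sides the calculation finds that the reaction energy in electronic energy at B3LYP-D3/TZVP in the gas phase (between the molecules of the two sides, each as the data set optimised it on its own) on channel 1, -2.9 kcal/mol, is lower than that on channel 2, 34.6 kcal/mol. On which barrier is which: the blind forecast that channel 1 would have the lower barrier holds: the barrier in electronic energy at B3LYP-D3/TZVP in the gas phase (above the reactant as the data set optimised it on its own) on channel 1, 65.5 kcal/mol, is lower than that on channel 2, 87.4 kcal/mol. By the calculation, the barrier in electronic energy at B3LYP-D3/TZVP in the gas phase (above the reactant as the data set optimised it on its own) of channel 2 lies 21.9 kcal/mol above that of channel 1. With that gap, channel 1 is favoured over channel 2, of the channels that the data set holds from this reactant. On the size of the gap: the blind forecast of 10.0 kcal/mol for the gap by which channel 1 would lie below the other, both barriers taken in electronic energy at B3LYP-D3/TZVP in the gas phase (above the reactant as the data set optimised it on its own), came out 11.9 kcal/mol too small.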